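Here is the problem as it is set. Two molecules, `C=C=O` and `C=C=NC=C`, combine to a single product in the reaction `O=[C:9]=[CH2:6].C=C=N[CH:2]=C>>C=C=N[C:2](=C)[C:9](=O)[CH3:6]`. How high is the barrier, and what are the lengths of C6-H2, C9-C2 and C2-H2 at the transition state? The RGD1 data set gives the saddle point and the energies: electronic energies at B3LYP-D3/TZVP in the gas phase, each side as the set optimised it, each molecule on its own. Ours, on the set's geometries, are the bond orders (Wiberg, IAO basis) and the IAO charges, at B3LYP-D3(BJ)/def2-SVP. The set assigned the saddle point to this reaction with a trained classifier, and it reports no path followed from it at a DFT level.

Begin with the structures, as you always do. In the reactants H2 is bonded to C2, the carbon that carries the nitrogen, and C9 is the middle carbon of the other molecule, double-bonded to oxygen and to C6. In the product C2 bears C9, and H2 belongs to a methyl group at C6. So C9-C2 forms, C6-H2 forms, and C2-H2 breaks. Which atoms take part at the saddle point? C2, H2, C6 and C9, a ring of four atoms.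

What would you guess with no computer at hand? The forecaster reasoned that a hydrogen squeezed between two carbons in so small a ring is awkward to hand over. It argued that a carbon-hydrogen bond should be a poor partner for such an exchange. It thought that the nucleophilic character of the nitrogen-bearing fragment sits on its terminal carbon, so that C9 would not meet its best partner at C2. The forecaster judged that a stable product would not buy a low barrier. For the hydrogen, it expected a place roughly between C2 and C6, somewhat closer to C2.

Now the calculation. For the climb it finds a barrier of 56.7 kcal/mol above the separate reactants. The blind forecast of 44.0 kcal/mol for the barrier came out 12.7 kcal/mol too low. The two sides differ by a -27.1 kcal/mol reaction energy. The way back has a reverse barrier of 83.8 kcal/mol above the product.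

Where does the hydrogen sit? The optimised saddle point has C6-H2 at 1.61 Å and C9-C2 at 1.77 Å and C2-H2 at 1.36 Å at the transition state. On the breaking bond: the forecast of 1.36 Å for C2-H2 came out exactly right, which counts as a hit. As for the new bond to hydrogen, the forecast of 1.42 Å for C6-H2 came out 0.19 Å too short. How far has each bond come? C9-C2 has made 62% of its change in bond order, and C6-H2 has made 30% of its change in bond order. C2-H2 has made 56% of its change in bond order.

Answer: a barrier of 56.7 kcal/mol above the separate reactants at B3LYP-D3/TZVP; C6-H2 at 1.61 Å and C9-C2 at 1.77 Å and C2-H2 at 1.36 Å at the transition state.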